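Frontier orbitals first, for the step `Clc1ccccc1[N:7]=[N+:3]=[N-:5].CO/[CH:4]=[CH:9]/C>>CO[C@@H:4]1[N:7](c2ccccc2Cl)[N:3]=[N:5][C@H:9]1C`: partner A is `[N-:5]=[N+:3]=[N:7]c1ccccc1Cl`, which bears N3, N5 and N7, and partner B is `C/[CH:9]=[CH:4]/OC`, which bears C4 and C9. Partner A brings the HOMO of partner A at -6.4 eV at B3LYP-D3(BJ)/def2-SVP and the LUMO of partner A at -1.3 eV at B3LYP-D3(BJ)/def2-SVP. Partner B brings the HOMO of partner B at -6.0 eV at B3LYP-D3(BJ)/def2-SVP and the LUMO of partner B at 1.1 eV at B3LYP-D3(BJ)/def2-SVP. Which pairing of orbitals sits closer in energy? The gap from the HOMO of partner A to the LUMO of partner B at B3LYP-D3(BJ)/def2-SVP, 7.5 eV, is larger than the gap from the HOMO of partner B to the LUMO of partner A at B3LYP-D3(BJ)/def2-SVP, 4.7 eV.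

The step drawn here, read from left to right, is a 1,3-dipolar cycloaddition of an azide to an alkene.

Now the structures. N7 carries an aryl ring with chlorine on the carbon next to the point of attachment. C4 carries the methoxy group and C9 the methyl group. Two bonds form: N7-C4 and N5-C9. The product ring has five atoms: N7, N3, N5, C9 and C4. In the same step, N7-N3 drops to a single bond and C4-C9 drops to a single bond. Open questions: do the two new bonds grow at one pace, or does one run ahead? Which partner gives up charge, and what does bending each partner cost?

For bonding numbers, bond orders are Wiberg bond orders in the IAO basis and charges are IAO charges, at B3LYP-D3(BJ)/def2-SVP. The saddle point shows 2.24 Å for N7-C4 and 2.05 Å for N5-C9 at the transition state. Which of the two new bonds has come further? The bond order of N7-C4 at the transition state, 0.25, is smaller than that of N5-C9, 0.42. N7-C4 has covered 26% of the way to its product bond order at the transition state, and N5-C9 has covered 43% of the way to its product bond order. Along the path N7-C4 lags behind N5-C9. Where does that put the saddle point on the path? The two forming bonds have made 34% of their change in bond order on average at the transition state. The path runs in one stage, and the transition state is early. Which way has charge moved by then? Partner B has given up 0.20 e of charge at the transition state, and partner A has taken up 0.20 e of charge at the transition state.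

For energies, here the level is ωB97M-V/def2-TZVP//B3LYP-D3(BJ)/def2-SVP in the gas phase, energies are told in electronic energy and a barrier is measured from the complex of the two partners, save where something else is named. What does it take to bend the two partners into shape? The electronic distortion energy of partner A at B3LYP-D3(BJ)/def2-SVP in the gas phase, 23.8 kcal/mol, is larger than that of partner B, 8.8 kcal/mol. Against that cost stands an electronic interaction energy of -20.9 kcal/mol between the two distorted partners at the transition state at B3LYP-D3(BJ)/def2-SVP in the gas phase. How high is the climb from the complex? The calculation gives a barrier that comes to 24.1 kcal/mol in electronic energy above the complex of the two partners at ωB97M-V/def2-TZVP//B3LYP-D3(BJ)/def2-SVP in the gas phase. And where does the step end? It ends with a reaction energy of -27.3 kcal/mol in electronic energy between the minima at the two ends of the path at ωB97M-V/def2-TZVP//B3LYP-D3(BJ)/def2-SVP in the gas phase.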